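`[O:7]=[C:8]([N:5]([CH2:2][C@@H:4]1[CH2:3]CCN1)[CH3:6])[C@H:1]1c2cc(c(cc2N=CN1c1cc(C)cc(Cl)c1)C)-c1cncc(C#N)c1`

We start at the C8-N5 bond, the one that turns in this molecule: `[O:7]=[C:8]([N:5]([CH2:2][C@@H:4]1[CH2:3]CCN1)[CH3:6])[C@H:1]1c2cc(c(cc2N=CN1c1cc(C)cc(Cl)c1)C)-c1cncc(C#N)c1`. No bond forms or breaks: this is a rotation about the carbon-nitrogen bond in a tertiary amide. On the board, C8 carries O7 and the ring carbon C1, while N5 carries the methyl carbon C6 and the methylene C2, which joins N5 to C4 of a pyrrolidine ring. Both energies and geometries rest on a neural network potential named OrbMol v2. C2 and C6 trade places: C2 is on the side of O7 in the starting form, C6 in the final form.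

A forecaster was given the drawing, the type of step and a note on the start, and no number. The forecaster took C8-N5 for an ordinary tertiary amide bond and reasoned that the cost lay in turning the nitrogen lone pair out of conjugation with the carbonyl, with a simple dialkyl amide as the yardstick. Crowding from the branched ring carbon C1 strained the planar ground state and twisting relieved some of it, which pulled the barrier a little under that yardstick. The pyrrolidine amine hydrogen reaching back to O7 in the starting form, a contact that weakened or broke at the saddle, pushed it a little back up. The forecaster judged the starting form sterically better, with the small methyl C6 beside C1, and placed the final form modestly higher, since the arm was pushed toward C1 and gave up its contact with O7, perhaps finding a partial replacement at the aromatic system or the ring nitrogens. At the saddle the forecaster pictured the nitrogen pyramidalising and C8-N5 stretching toward an ordinary single bond to an amine nitrogen.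

Now we turn to the calculation. Energies are gas-phase electronic energy, measured from the first minimum. We find a saddle point 14.3 kcal/mol above the start and a barrier of 12.9 kcal/mol for the way back. The path was followed from one starting conformer. The second minimum sits 1.4 kcal/mol above the first. Only one of the two ways over the top was calculated. We look first at the bonds around the axis. C8-N5 runs from 1.35 Å through 1.43 Å at the top of the barrier to 1.35 Å. C8-O7 is 1.20 Å at the top of the barrier, against 1.22 Å in the starting form and 1.22 Å in the final form, and C8-C1 goes from 1.55 Å through 1.53 Å at the top of the barrier to 1.55 Å. In the starting form the total of the bond angles around N5 is 360°, at the top of the barrier about 330°, in the final form 358°. Next we walk the two groups around the bond. The dihedral angle O7-C8-N5-C6 reads 56° at the top of the barrier, against about 175° in the starting form and about 0° in the final form. The torsion O7-C8-N5-C2 runs from about -10° through -68° at the top of the barrier to about -165°. At the top of the barrier both groups on N5 lean toward O7, one on each face of the carbonyl plane. Then the arm joins in. A turn about N5-C2 comes with the motion. C2-C4 turns as well on the way: the torsion angle N5-C2-C4-C3 runs from about 170° through -175° at the top of the barrier to about -70°. OrbMol v2 was built to copy ωB97M-V with def2-TZVPD. Finally we hold the forecast up against these numbers. The forecast of 17.0 kcal/mol for the barrier was 2.7 kcal/mol too high. For end minus start the forecast came to 2.0 kcal/mol, 0.6 kcal/mol too high. The guess of 1.45 Å for the axis at the transition state lay 0.02 Å too long.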